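Look at the two reactants before anything else. One is `[CH2:6]=[O:3]`: a carbonyl group, oxygen O3 doubly bonded to C6, with nothing but two hydrogens on the carbon. The other is `N#[C:8][O:4]C(N)=O`. Here O4 is the bridge: on one side it is bonded to C8, the carbon of a cyano group, and on the other side to a carbonyl carbon that also bears an amino group. The product is `N#COCOC(N)=O`, a single molecule.

What has to change? Compare the drawings. In the product the unit made of O3 and C6 sits between C8 and O4. So C6-O4 forms, O3-C8 forms, and O4-C8 breaks. C6-O3 drops to a single bond. The four reacting atoms, O3, C6, O4 and C8, make up a ring of four atoms at the transition state.

How would you think this through with no computer at hand? A forecaster who saw only the structures mistook O4, with its lone pairs, for the best nucleophile present (the cyano and carbonyl groups on either side in fact make it a poor one) and reasoned that C6 would be its natural target. It reasoned that O4 would take on oxonium character, so that its bond to C8 should weaken and stretch. In the forecaster's view the carbamate fragment would be an excellent leaving group. The forecaster judged O3 a weak nucleophile and thought C8 only a middling electrophile, so the closing of O3-C8 was expected to be sluggish. It therefore expected a stretched O4-C8, a long O3-C8, and the breaking bond further along than that forming one. For the barrier the forecaster argued that a small ring, a heterolytic cleavage with no solvent to help and a poor closing nucleophile should make the step costlier than a simple carbonyl addition.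

Now the saddle point itself. What are the distances in the ring? The calculation gives lengths of 1.76 Å for C6-O4 and 1.65 Å for O3-C8 and 1.47 Å for O4-C8 at the transition state. On the forming bond to the cyano carbon: the forecast of 1.95 Å for O3-C8 came out 0.30 Å too long. On the breaking bond: the forecast of 1.75 Å for O4-C8 came out 0.28 Å too long.

Distances are one thing; how far has each bond changed? A word on terms: by bond order is meant the Wiberg bond order in the IAO basis, by charge the IAO charge, at B3LYP-D3(BJ)/def2-SVP on the data set's geometries. On that measure C6-O4 stands at 51% of its change in bond order at the transition state, and O3-C8 stands at 49% of its change in bond order. For the two new bonds the calculation finds that C6-O4 and O3-C8 are about equally far along at the transition state. For the third bond the calculation finds that O4-C8 stands at 31% of its change in bond order at the transition state. On the breaking bond set against the forming one: the blind forecast that O4-C8 would be further along than O3-C8 at the transition state has the numbers leaning against it: they put O3-C8 ahead, though not by enough on every measure for a firm call. And where does the saddle point stand between the two sides? The calculation says that the transition state is central.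

Only now do we ask about energy, and you need the convention: barriers are counted from the separate reactants, each as the data set optimised it on its own; unless something else is named they are given in electronic energy, in the gas phase, at B3LYP-D3/TZVP. The RGD1 data set reports no path followed from this saddle point at a DFT level; it assigned the saddle point to this reaction with a trained classifier; the energies, at B3LYP-D3/TZVP, are the set's own, and the bond orders and charges are ours, at B3LYP-D3(BJ)/def2-SVP on the set's geometries. How high is the climb? The calculation gives a 49.2 kcal/mol barrier in electronic energy at B3LYP-D3/TZVP in the gas phase (above the separate reactants, each as the data set optimised it on its own). On that height: the blind forecast of 38.0 kcal/mol for the barrier in electronic energy at B3LYP-D3/TZVP in the gas phase (above the separate reactants, each as the data set optimised it on its own) came out 11.2 kcal/mol too low. How do the two sides compare? The calculation gives a reaction energy of -18.5 kcal/mol in electronic energy at B3LYP-D3/TZVP in the gas phase (between the molecules of the two sides, each as the data set optimised it on its own). And the way back? For the back reaction the calculation gives a 67.6 kcal/mol reverse barrier in electronic energy at B3LYP-D3/TZVP in the gas phase (above the product as the data set optimised it on its own).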